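Which groups sit on the reacting atoms? The step is drawn as `COC(=O)C[N+:8](=[CH2:2])[O-:9].C1C[CH:3]=[CH:1]O1>>COC(=O)C[N:8]1[CH2:2][C@H:1]2OCC[C@H:3]2[O:9]1`. On the left, N8 bears a positive charge and O9 a negative one, and C2 is a bare methylene end joined to N8 by a double bond. N8 also carries a methylene that bears the ester group. The partner `[CH:3]1=[CH:1]OCC1` is a five-membered ring with one oxygen in it. C1 bears that ring oxygen, and C3 bears a ring methylene. On the right, C2-C1 and O9-C3 form, while C2-N8 and C1-C3 drop to single bonds.

The step drawn here, read from left to right, is a 1,3-dipolar cycloaddition of a nitrone to an alkene.

What could one say from this alone? The forecaster pictured one concerted event with moderately uneven bond formation. The forecaster reasoned that the ester group one carbon away from N8 should help the addition slightly. The forecaster argued that two sigma bonds gained for two pi bonds should take the step downhill in electronic energy. Saturating the ring carbons C1 and C3 should add some relief. Loss of the nitrone conjugation and the fused bicyclic frame were expected to temper that gain.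

What has to be fixed before a height means anything? Here, the level is ωB97M-V/def2-TZVP//B3LYP-D3(BJ)/def2-SVP in the gas phase, the energies are given in electronic energy and a barrier is counted from the separated molecules, unless something else is named. The transition state computed for this step is the endo one. The saddle point carries a 16.0 kcal/mol barrier in electronic energy above the separated molecules at ωB97M-V/def2-TZVP//B3LYP-D3(BJ)/def2-SVP in the gas phase. The blind forecast of 15.0 kcal/mol for the barrier in electronic energy above the separated molecules at ωB97M-V/def2-TZVP//B3LYP-D3(BJ)/def2-SVP in the gas phase turned out 1.0 kcal/mol too low, which counts as a hit.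

But is a bare electronic energy the height that the molecules meet? Zero-point vibration comes in next, and the calculation arrives at a 17.1 kcal/mol barrier in electronic energy with zero-point energy above the separated molecules at ωB97M-V/def2-TZVP//B3LYP-D3(BJ)/def2-SVP in the gas phase. With enthalpy in its place, the figure is a 16.5 kcal/mol barrier in enthalpy above the separated molecules at ωB97M-V/def2-TZVP//B3LYP-D3(BJ)/def2-SVP in the gas phase.

What does a rate ask for? A rate answers to the activation term that counts the entropy of activation beside its heat at a stated temperature. Here the saddle point stands at a 29.8 kcal/mol barrier in free energy (harmonic, 1 atm) above the separated molecules at ωB97M-V/def2-TZVP//B3LYP-D3(BJ)/def2-SVP in the gas phase.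

How firm is that figure? Treating the soft vibrations differently brings a 30.5 kcal/mol barrier in free energy (low modes after Grimme, 1 atm) above the separated molecules at ωB97M-V/def2-TZVP//B3LYP-D3(BJ)/def2-SVP in the gas phase. A change of standard state brings a 27.9 kcal/mol barrier in free energy (harmonic, 1 M) above the separated molecules at ωB97M-V/def2-TZVP//B3LYP-D3(BJ)/def2-SVP in the gas phase. Both changes at once bring a 28.6 kcal/mol barrier in free energy (low modes after Grimme, 1 M) above the separated molecules at ωB97M-V/def2-TZVP//B3LYP-D3(BJ)/def2-SVP in the gas phase.

And where does the step lead?

The path shows a reaction energy that comes to -24.9 kcal/mol in electronic energy between the minima at the two ends of the path at B3LYP-D3(BJ)/def2-SVP in the gas phase.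

The path has a reaction energy that comes to -31.5 kcal/mol in electronic energy between the minima at the two ends of the path at ωB97M-V/def2-TZVP//B3LYP-D3(BJ)/def2-SVP in the gas phase.

The step shows a reaction energy that comes to -40.5 kcal/mol in electronic energy between the separate, relaxed molecules of the two sides at ωB97M-V/def2-TZVP//B3LYP-D3(BJ)/def2-SVP in the gas phase.

The blind forecast of -28.0 kcal/mol for the reaction energy in electronic energy between the separate, relaxed molecules of the two sides at ωB97M-V/def2-TZVP//B3LYP-D3(BJ)/def2-SVP in the gas phase turned out 12.5 kcal/mol too high.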